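Bonds to make and break, by atom label, read off this drawing: `C/[N+:6]([O-:2])=[CH:5]/C1CC1.FC(F)C[C:9]#[CH:7]>>C[N:6]1[O:2][C:9](CC(F)F)=[CH:7][C@@H:5]1C1CC1`. As drawn, from left to right, this step is a 1,3-dipolar cycloaddition of a nitrone to an alkyne. New on the product side are C5-C7 and O2-C9, the two bonds that form. No drawn bond breaks outright, and the two molecules end up as one. C5-N6, double in the nitrone, drops to a single bond. C7-C9, triple in the alkyne, is a double bond in the product. In the nitrone, N6 carries the formal positive charge and a methyl group, O2 carries the formal negative charge, and C5 carries one hydrogen and a cyclopropyl group. The alkyne has a hydrogen on its end carbon C7, while C9 carries a methylene group bonded to a carbon with two fluorines and a hydrogen. The product is a neutral molecule with a five-membered ring holding one nitrogen, one oxygen and three carbons. Around that ring the atoms run N6, O2, C9, C7, C5 and back to N6. In the product, C5 is a stereocentre, drawn with one configuration, and is bonded to N6, C7, the cyclopropyl group and its hydrogen. By reaction energy is meant the difference between the separate, relaxed molecules of the two sides; the two levels differ in how the energy is computed, not in the structures: the geometries are those of B3LYP-D3(BJ)/def2-SVP; electronic energies in the gas phase are used throughout. This step's reaction energy reads -51.3 kcal/mol at B3LYP-D3(BJ)/def2-SVP and -42.3 kcal/mol at B3LYP-D3(BJ)/def2-TZVP: a shift of +9.0 kcal/mol. Over 416 counted steps of this class, shifts run from +6.4 kcal/mol to +8.9 kcal/mol in eight cases of ten, with a median of +7.6 kcal/mol; among those counted, this step lies over that span. With a further step of this class in hand, add 7.6 kcal/mol to its reaction energy at B3LYP-D3(BJ)/def2-SVP to estimate the one at B3LYP-D3(BJ)/def2-TZVP; 1.3 kcal/mol is the margin, that span's farthest reach from its median; it is the shift's spread that the margin measures: how near either level comes to the true value is another matter. Worked on this step, -51.3 kcal/mol plus 7.6 kcal/mol makes -43.7 kcal/mol; at B3LYP-D3(BJ)/def2-TZVP the calculation gives -42.3 kcal/mol; the two values lie 1.4 kcal/mol apart, outside the margin.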